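`Cl[c:6]1o[cH:2][cH:8][cH:4]1.O=C1C=C(Cl)C(=O)[CH:5]=[CH:7]1`

Notes to self, cycloaddition of the chlorofuran with the chloroquinone. The ring to keep in view runs C6, C7, C5, C2, C8, C4 and back to C6: at the saddle point the reacting atoms form a ring of six atoms, and the shape is exo. Full labelled reaction: `Cl[c:6]1o[cH:2][cH:8][cH:4]1.O=C1C=C(Cl)C(=O)[CH:5]=[CH:7]1>>O=C1C=C(Cl)C(=O)[C@H:5]2[C@H:2]3O[C@:6](Cl)([CH:4]=[CH:8]3)[C@@H:7]12`.

Reading the structures. The furan `Cl[c:6]1o[cH:2][cH:8][cH:4]1` carries its chlorine on C6, next to the ring oxygen; C2 is the carbon on the other side of that oxygen. The quinone `O=C1C=C(Cl)C(=O)[CH:5]=[CH:7]1` reacts through C5 and C7, the ring double bond that bears only hydrogens; its chlorine stands on the other double bond and stays there. Two bonds form: C6-C7 is a new bond, and C2-C5 is a new bond. Inside the furan, C6-C4 drops to a single bond, C8-C2 drops to a single bond, and C4-C8 rises to a double bond. On the quinone side C7-C5 drops to a single bond. The product `O=C1C(Cl)=CC(=O)[C@H:7]2[C@@H:5]1[C@@H:2]1[CH:8]=[CH:4][C@@:6]2(Cl)O1` keeps the oxygen as a bridge between C2 and C6.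

Convention for every energy that comes now: the level is B3LYP-D3(BJ)/def2-SVP in the gas phase and the energies are given in electronic energy, unless something else is named; a barrier is counted from the separated molecules. The saddle point and the minima on both sides were optimised at that level; all other levels are single points on those geometries.

Open questions. How high is the barrier? By how much does the number differ when another level is named?

Shifts, taken with this functional's variants at the start. To begin, going from B3LYP-D3(BJ)/def2-SVP to B3LYP/6-31G(d)//B3LYP-D3(BJ)/def2-SVP, in electronic energy in the gas phase, raises the barrier, counted from the separated molecules, by 10.5 kcal/mol. Next, going from B3LYP-D3(BJ)/def2-SVP to B3LYP-D3(BJ)/def2-TZVP//B3LYP-D3(BJ)/def2-SVP, in electronic energy in the gas phase, raises the barrier, counted from the separated molecules, by 4.3 kcal/mol. Then going from B3LYP-D3(BJ)/def2-SVP to PBE0-D3(BJ)/def2-TZVP//B3LYP-D3(BJ)/def2-SVP, in electronic energy in the gas phase, moves the barrier, counted from the separated molecules, by 0.6 kcal/mol, which counts as about the same. Then going from B3LYP-D3(BJ)/def2-SVP to ωB97M-V/def2-TZVP//B3LYP-D3(BJ)/def2-SVP, in electronic energy in the gas phase, raises the barrier, counted from the separated molecules, by 3.2 kcal/mol. To close the series, going from B3LYP-D3(BJ)/def2-SVP to ωB97X-D/def2-TZVP//B3LYP-D3(BJ)/def2-SVP, in electronic energy in the gas phase, raises the barrier, counted from the separated molecules, by 6.5 kcal/mol.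

Now the barriers themselves, same order of levels: on the geometries optimised at B3LYP-D3(BJ)/def2-SVP, the saddle point's and those of the minima on both sides, the barrier in electronic energy above the separated molecules in the gas phase comes to 12.3 kcal/mol at B3LYP-D3(BJ)/def2-SVP, 22.8 kcal/mol at B3LYP/6-31G(d), 16.5 kcal/mol at B3LYP-D3(BJ)/def2-TZVP, 11.7 kcal/mol at PBE0-D3(BJ)/def2-TZVP, 15.4 kcal/mol at ωB97M-V/def2-TZVP and 18.8 kcal/mol at ωB97X-D/def2-TZVP.

Reaction energies, kept apart from the barriers. At the geometry's own level the calculation finds a reaction energy of -7.7 kcal/mol in electronic energy between the separate, relaxed molecules of the two sides at B3LYP-D3(BJ)/def2-SVP in the gas phase. The next entry is a reaction energy of 1.2 kcal/mol in electronic energy between the separate, relaxed molecules of the two sides at B3LYP/6-31G(d)//B3LYP-D3(BJ)/def2-SVP in the gas phase. Then comes a reaction energy of -2.6 kcal/mol in electronic energy between the separate, relaxed molecules of the two sides at B3LYP-D3(BJ)/def2-TZVP//B3LYP-D3(BJ)/def2-SVP in the gas phase. The single point that comes next has a reaction energy of -12.5 kcal/mol in electronic energy between the separate, relaxed molecules of the two sides at PBE0-D3(BJ)/def2-TZVP//B3LYP-D3(BJ)/def2-SVP in the gas phase. The two remaining ones are a reaction energy of -13.1 kcal/mol in electronic energy between the separate, relaxed molecules of the two sides at ωB97M-V/def2-TZVP//B3LYP-D3(BJ)/def2-SVP in the gas phase and a reaction energy of -8.7 kcal/mol in electronic energy between the separate, relaxed molecules of the two sides at ωB97X-D/def2-TZVP//B3LYP-D3(BJ)/def2-SVP in the gas phase.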